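In `[CH3:5][OH:1].Cc1ccc(/[CH:4]=[N:3]/C)cc1>>[CH2:5]=[O:1].Cc1ccc([CH2:4][NH:3]C)cc1`, a hydroxyl group stands on C5 and a methyl group on N3, while C4 bears a para-methylphenyl ring. As drawn, from left to right, this step is an uncatalysed transfer of two hydrogens from an alcohol to an imine. The alcohol `[CH3:5][OH:1]` is methanol: C5 carries three hydrogens, among them H5, and O1 carries H1. The imine `C/[N:3]=[CH:4]/c1ccc(C)cc1` joins C4 to N3 by a double bond, and C4 bears one hydrogen of its own. On the product side stand formaldehyde, `[CH2:5]=[O:1]`, and the amine `C[NH:3][CH2:4]c1ccc(C)cc1`. Formaldehyde consists of C5, O1 and the two hydrogens left on C5. In the amine, N3 is bonded to C4, to its methyl group and to the former H1, and C4 is a methylene carbon between the ring and N3. Two bonds are gone from the alcohol: H5-C5 breaks and O1-H1 breaks. Two new bonds stand on the former imine: H5-C4 forms at carbon and H1-N3 forms at nitrogen. H5 passes from C5 to C4, and H1 passes from O1 to N3. C5-O1 rises to a double bond, and C4-N3 drops to a single bond. All energies are electronic energies in the gas phase; each reaction energy is taken between the separate, relaxed molecules of the two sides; the geometries come from B3LYP-D3(BJ)/def2-SVP and stay the same at both levels. For this step the calculation gives a reaction energy of 5.4 kcal/mol at M06-2X/def2-TZVP and of 3.7 kcal/mol at ωB97M-V/def2-TZVP: the reaction energy shifts by -1.7 kcal/mol. Within the class, over 168 counted steps, the median shift is -1.2 kcal/mol, with eight of ten between -1.6 kcal/mol and -0.9 kcal/mol; this step is among those counted and lies under that span. On a further step of the class, take 1.2 kcal/mol off its reaction energy at M06-2X/def2-TZVP to estimate the one at ωB97M-V/def2-TZVP, give or take 0.4 kcal/mol (how far the span above reaches from its median); it is the shift's spread that the margin measures: how near either level comes to the true value is another matter. Worked on this step, 5.4 kcal/mol less 1.2 kcal/mol makes 4.2 kcal/mol; at ωB97M-V/def2-TZVP the calculation gives 3.7 kcal/mol; 0.5 kcal/mol apart, outside the margin.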